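At the reactant end of the path no bond has started to change, and the step runs from there as `COC(=O)N[C:2](COC/[CH:4]=[CH:7]/[CH:1]=[CH2:9])=[CH2:3]>>COC(=O)N[C@:2]12COC[C@H:4]1[CH:7]=[CH:1][CH2:9][CH2:3]2`. The step drawn here, read from left to right, is an intramolecular Diels-Alder reaction.

The reactant, `[CH2:9]=[CH:1]/[CH:7]=[CH:4]/COC[C:2](=[CH2:3])NC(=O)OC`, is one open chain that holds both reacting units. Start at the carbamate end of the chain. A methoxycarbonyl group sits on a nitrogen that keeps one hydrogen, and this nitrogen sits directly on C2, a reacting atom. C2 is joined by a double bond to C3, a terminal methylene carbon with no substituent. The alkene therefore has two substituents at C2 and none at C3. From C2 a tether runs through a methylene group, an ether oxygen and a second methylene group to C4, so the oxygen stands one carbon away from each of C2 and C4. C4 carries one hydrogen and opens the diene: C7-C4 is drawn double, C1-C7 single and C9-C1 double. C7 and C1 each bear one hydrogen and no other group. C9 is a terminal methylene carbon, so the two ends of the diene differ: C4 carries the tether and C9 carries hydrogens alone.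

Comparing the two drawings gives the bond changes. Two bonds form. C9-C3 is a new bond between the two methylene ends, and C4-C2 is a new bond between the two carbons that the tether already links. C3-C2 drops to a single bond, as do C7-C4 and C9-C1, while C1-C7 rises to a double bond. The atoms of the reactant are all still present in the product, `COC(=O)N[C@@:2]12[CH2:3][CH2:9][CH:1]=[CH:7][C@@H:4]1COC2`, which has two rings sharing the bond C4-C2. One is a six-membered carbocycle made of C2, C3, C9, C1, C7 and C4, with its one double bond at C1-C7. The other is a five-membered ring made of C2, C4, the two tether methylene groups and the ether oxygen. In the product C2 bears no hydrogen: its four neighbours are the nitrogen, C3, C4 and a tether methylene carbon. C4 keeps its hydrogen. The carbamate group is unchanged and stays on C2.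

At B3LYP-D3(BJ)/def2-SVP in the gas phase: electronic energies, counted from the minimum at the reactant end of the path; a bond's progress is the share made of its change in Wiberg bond order between the path's two ends. 18.4 kcal/mol up to the saddle point, -30.4 kcal/mol from end to end of the path. At the saddle point C9-C3 measures 2.10 Å (bond order 0.46) and C4-C2 measures 2.40 Å (bond order 0.26). There the two forming bonds have come 36% of their way on the mean; in its class, 166 steps computed alike, the median is 35% and eight of ten lie between 33% and 38%: this step lies inside that span. Of these steps the half with a reaction energy of -36.3 kcal/mol or under has its saddle points at a median of 34%, the other half at 37%: in this class the bonds have come less far at the saddle points of the more downhill steps; this step is of the less downhill half. Its class beside two others computed alike, in the order of their median reaction energies; each gives that median and the median of how far the bonds have come at the saddle points: this step's class, 166 steps: -36.3 kcal/mol, 35%; a Wolff rearrangement, 90 steps: -23.2 kcal/mol, 40%; a 1,3-dipolar cycloaddition of nitrous oxide to an alkene, 71 steps: +0.9 kcal/mol, 42%. A next step of this step's class has 3 points to allow for around the class's median: eight of ten or more of its steps keep within that; less far the more downhill that next step is. At the more reliable ωB97M-V/def2-TZVP the median reaction energy for the Wolff rearrangement would be about -33 kcal/mol in place of -23.2 kcal/mol. At ωB97M-V/def2-TZVP the median reaction energy for the 1,3-dipolar cycloaddition of nitrous oxide to an alkene would be about -5 kcal/mol in place of +0.9 kcal/mol, so over half of the steps counted for it are downhill, not uphill.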